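Reading the scheme `CCc1cccc([C:6]#[N+:5][S-:7])c1.CO[CH:4]=[CH2:2]>>CCc1cccc([C:6]2=[N:5][S:7][C@@H:4](OC)[CH2:2]2)c1` as I read any scheme, I start with what hangs on the atoms that react. C6 carries a benzene ring with an ethyl group meta to it, C4 carries a methoxy group and one hydrogen, and C2 is a methylene end with two hydrogens.

As drawn, from left to right, this step is a 1,3-dipolar cycloaddition of a nitrile sulfide to an alkene.

The left-hand partner, `CCc1cccc([C:6]#[N+:5][S-:7])c1`, has a chain of three atoms, C6, N5 and S7. A triple bond links C6 and N5, N5 has a formal plus charge, and S7 has a formal minus charge. The ethyl group stands on the benzene ring and is attached to none of these three atoms. The right-hand partner, `[CH2:2]=[CH:4]OC`, is methyl vinyl ether, with a carbon-carbon double bond between C2 and C4 and the oxygen of the methoxy group attached to C4.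

Two bonds form. C6-C2 forms between the carbon of the chain and the methylene end of the alkene. S7-C4 forms between the sulfur and the carbon with the methoxy group. The scheme shows this one pairing of ends, with sulfur on the oxygen-bearing carbon. C2-C4 drops to a single bond, and C6-N5 drops to a double bond. Nitrogen and sulfur stay joined to each other.

The product, `CCc1cccc([C:6]2=[N:5][S:7][C@@H:4](OC)[CH2:2]2)c1`, is a neutral molecule with a new five-membered ring of C6, N5, S7, C4 and C2. C6 keeps the benzene ring, and C4 now bears sulfur and oxygen on one carbon and is drawn as a stereocentre.

B3LYP-D3(BJ)/def2-SVP, gas phase, for energies, geometries and harmonic frequencies alike; in this class two molecules meet at the saddle point, and both barriers count from the separated molecules.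

Zero-point energy is what a molecule's vibrations keep at absolute zero; a barrier takes in its change from starting point to saddle point.

The barrier goes from 4.1 kcal/mol in electronic energy to 4.6 kcal/mol with zero-point energy: by +0.5 kcal/mol.

Over 491 counted reactions of the class: a median of +1.0 kcal/mol, +0.7 kcal/mol to +1.3 kcal/mol for four in five.

For a further reaction of the class: its electronic barrier plus 1.0 kcal/mol, margin 0.3 kcal/mol: enough in at least four of five counted reactions.

4.1 kcal/mol plus 1.0 kcal/mol makes 5.1 kcal/mol; computed: 4.6 kcal/mol; the gap, 0.5 kcal/mol, lies outside the margin.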